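What has to happen to the bonds in this reaction, `CCCc1ccc(/[N:9]=[CH:2]/[C:7](C)=[N+:5]=[N-:6])cc1>>CCCc1ccc(-[n:9]2[cH:2][c:7](C)[n:5][n:6]2)cc1`, and what barrier comes with it?

As drawn, from left to right, this step is a ring closure of an alpha-diazoimine to a 1,2,3-triazole.

The bond to be made is N9-N6, the one new bond of the step. The other bonds that change, C2-C7, N9-C2, C7-N5 and N5-N6, stay in place and change in order, and none of them breaks. Now look at the reactant and read its open chain from one end to the other: N9, C2, C7, N5, N6. N9 is the imine nitrogen. It carries a benzene ring with a propyl chain in the para position, and it is joined by a double bond to C2. C2 bears one hydrogen and is joined by a single bond to C7. C7 carries a methyl group and is the carbon of the diazo group, doubly bonded to N5, and N5 is doubly bonded in turn to the terminal N6. As drawn, N5 has the formal positive charge and N6 the formal negative charge. The two atoms at the ends of this chain, N9 and N6, are the ones that become bonded.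

The product has a new five-membered ring, the triazole, and the formal charges of the diazo group are gone. N9 now bears the benzene ring and two ring bonds, to C2 and to N6. C2 still has its hydrogen and C7 its methyl group. In a drawing with localised bonds, N9-C2 and C7-N5 drop to single bonds and C2-C7 rises to a double bond.

Gas phase, electronic energies, barriers from the minimum at the reactant end of the path; the geometries come from B3LYP-D3(BJ)/def2-SVP. -2.2 kcal/mol: by so much this step's barrier moves from M06-2X/def2-TZVP, 11.0 kcal/mol, to ωB97M-V/def2-TZVP, 8.8 kcal/mol. Of its class 31 steps are computed alike: for them that move has a median of -2.2 kcal/mol, and eight of ten lie between -2.3 kcal/mol and -2.2 kcal/mol: this step lies at the upper edge of that span. A next step of this class computed alike: its barrier at M06-2X/def2-TZVP plus the class's median, give or take 0.1 kcal/mol, is what to expect at ωB97M-V/def2-TZVP: it held in eight of ten or more of these steps. On this step itself 11.0 kcal/mol with the median added gives 8.8 kcal/mol, 0.0 kcal/mol from the 8.8 kcal/mol at ωB97M-V/def2-TZVP: within that allowance; without the median added the miss is 2.2 kcal/mol; this step is one of the 31 steps counted.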